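Let us start with the drawing on the board. Here is the isobutyl member, `CC(C)C/[C:1]([CH3:6])=[CH:9]/[CH:5]=[O:2]>>CC(C)C[C:1](=[CH2:6])/[CH:9]=[CH:5]\[OH:2]`, and beside it the reactant of the second member, `COc1cccc(/[C:1]([CH3:6])=[CH:9]/[CH:5]=[O:2])c1`. In the first molecule C1 carries an isobutyl group, and in the second C1 carries a 3-methoxyphenyl group. The rest is alike in the two molecules. C1 also bears the methyl carbon C6 and stands double-bonded to C9, C9 is joined to C5, and C5 carries the carbonyl oxygen O2.

Now we read the change off the two sides of the arrow. H6 moves from C6 to O2: H6-C6 breaks and H6-O2 forms. Along the chain, C6-C1 rises to a double bond, C1-C9 drops to a single bond, C9-C5 rises to a double bond and C5-O2 drops to a single bond. The group we vary takes part in none of this directly. It stands on C1, an atom in the middle of that chain and the direct neighbour of C6.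

That leaves us with some open questions. What does exchanging one group for the other do to the barrier? How do the two bonds to H6 stand at each saddle point? And where does each step end?

For the energies we need one convention: the level is ωB97M-V/def2-TZVP//B3LYP-D3(BJ)/def2-SVP in the gas phase and the energies are given in electronic energy, unless something else is named; a barrier is counted from the reactant at its lowest located minimum. In the calculation, from the isobutyl member to the 3-methoxyphenyl member the barrier in electronic energy above the reactant at its lowest located minimum at ωB97M-V/def2-TZVP//B3LYP-D3(BJ)/def2-SVP in the gas phase goes down by 1.3 kcal/mol, from 29.6 kcal/mol to 28.3 kcal/mol.

Next come the saddle points, and for these we fix one more term: by bond order is meant the Wiberg bond order in the IAO basis, at B3LYP-D3(BJ)/def2-SVP. The varied group stands right beside C6. The bond to take up now is H6-C6, and then H6-O2. Setting the breaking bond against the forming one, H6-C6 and H6-O2 are about equally far along at the transition state of the isobutyl member. We put the same question to the other structure, and H6-C6 and H6-O2 are about equally far along at the transition state of the 3-methoxyphenyl member. Along the path, the transition state is central in both members. Side by side, the two members are about the same in the mean share of their change in bond order that the two forming and breaking bonds have made, the share of its change in bond order that H6-O2 has made, the share of its change in bond order that H6-C6 has made and the synchronicity, all at the transition state.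

What about the end of the path? Here the calculation has the reaction energy in electronic energy between the separate, relaxed molecules of the two sides at ωB97M-V/def2-TZVP//B3LYP-D3(BJ)/def2-SVP in the gas phase for the isobutyl member, 10.5 kcal/mol, is higher than that for the 3-methoxyphenyl member, 6.9 kcal/mol.

We can also go back to the barriers and read them at the geometry's own level: the barrier in electronic energy above the reactant at its lowest located minimum at B3LYP-D3(BJ)/def2-SVP in the gas phase for the isobutyl member, 27.5 kcal/mol, and that for the 3-methoxyphenyl member, 26.5 kcal/mol, are about the same.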